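Before any energy is trusted, what actually sits on the reacting atoms? The reaction as drawn is `CS(=O)(=O)[N:8]=[N+:2]=[N-:9].Brc1ccc([C:5]#[CH:7])cc1>>CS(=O)(=O)[n:8]1[n:2][n:9][cH:7][c:5]1-c1ccc(Br)cc1`. N8 carries a sulfonyl group, which bears a methyl group. N9 stands at the free end of the azide, with N2 between the two. C5 carries the bromophenyl ring, while C7 carries a hydrogen. Which bonds have to appear? N8-C5 and N9-C7 are the two new bonds, and a ring of five atoms closes with C5 beside N8.

The step drawn here, read from left to right, is a 1,3-dipolar cycloaddition of an azide to an alkyne.

What could one anticipate from these structures alone? The forecaster reasoned that the sulfonyl group should make the azide a better acceptor of electrons from the alkyne. It expected a barrier below that of a plain alkyl azide with a plain alkyne. The forecaster thought that the aryl ring beside the sulfonyl group would cost energy, and that this penalty would partly cancel the gain. It expected a further cost from lost conjugation between the alkyne and the ring. For the overall energy, the forecaster reasoned that exchanging two pi bonds for two sigma bonds should make the step strongly exothermic, and that the sulfonyl group should change this little.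

A sceptic must then ask how high the climb is, and from what zero it is counted. What follows is electronic energy at ωB97M-V/def2-TZVP on geometries from B3LYP-D3(BJ)/def2-SVP in the gas phase wherever nothing else is named, with each barrier counted from the separated molecules. The calculation arrives at a barrier in electronic energy above the separated molecules at ωB97M-V/def2-TZVP//B3LYP-D3(BJ)/def2-SVP in the gas phase that comes to 20.3 kcal/mol. On the height of this climb, the blind forecast of 22.0 kcal/mol for the barrier in electronic energy above the separated molecules at ωB97M-V/def2-TZVP//B3LYP-D3(BJ)/def2-SVP in the gas phase was 1.7 kcal/mol too high, which counts as a hit.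

Is that one number safe from the choice of method? With the saddle point and the minima on both sides kept as optimised at B3LYP-D3(BJ)/def2-SVP, the barrier in electronic energy above the separated molecules in the gas phase comes to 12.3 kcal/mol at B3LYP-D3(BJ)/def2-SVP, 16.9 kcal/mol at B3LYP-D3(BJ)/def2-TZVP, 17.2 kcal/mol at ωB97X-D/def2-SVP, 21.9 kcal/mol at ωB97X-D/def2-TZVP and 20.3 kcal/mol at ωB97M-V/def2-TZVP. How large is each shift from the starting method? Set against B3LYP-D3(BJ)/def2-SVP, B3LYP-D3(BJ)/def2-TZVP//B3LYP-D3(BJ)/def2-SVP raises the barrier, counted from the separated molecules, by 4.6 kcal/mol, both in electronic energy in the gas phase. Next, set against B3LYP-D3(BJ)/def2-SVP, ωB97X-D/def2-SVP//B3LYP-D3(BJ)/def2-SVP raises the barrier, counted from the separated molecules, by 4.9 kcal/mol, both in electronic energy in the gas phase. Then, set against B3LYP-D3(BJ)/def2-SVP, ωB97X-D/def2-TZVP//B3LYP-D3(BJ)/def2-SVP raises the barrier, counted from the separated molecules, by 9.6 kcal/mol, both in electronic energy in the gas phase.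

What happens once a surrounding continuum enters? Going from the gas phase to a conductor-like polarizable continuum model of acetonitrile at B3LYP-D3(BJ)/def2-SVP, in electronic energy, raises the barrier, counted from the separated molecules, by 2.9 kcal/mol. Likewise, going from the gas phase to the SMD (solvation model based on density) continuum model of acetonitrile at B3LYP-D3(BJ)/def2-SVP, in electronic energy, raises the barrier, counted from the separated molecules, by 1.8 kcal/mol. The second solvent remains to be checked. Going from the gas phase to a conductor-like polarizable continuum model of toluene at B3LYP-D3(BJ)/def2-SVP, in electronic energy, raises the barrier, counted from the separated molecules, by 1.7 kcal/mol. Finally, going from the gas phase to the SMD (solvation model based on density) continuum model of toluene at B3LYP-D3(BJ)/def2-SVP, in electronic energy, moves the barrier, counted from the separated molecules, by 0.7 kcal/mol, which counts as about the same.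

Where does the step lead? The step ends in a -55.0 kcal/mol reaction energy in electronic energy between the minima at the two ends of the path at ωB97M-V/def2-TZVP//B3LYP-D3(BJ)/def2-SVP in the gas phase. The calculation also shows a -54.2 kcal/mol reaction energy in electronic energy between the minima at the two ends of the path at B3LYP-D3(BJ)/def2-SVP in the gas phase. It further shows a -63.4 kcal/mol reaction energy in electronic energy between the separate, relaxed molecules of the two sides at ωB97M-V/def2-TZVP//B3LYP-D3(BJ)/def2-SVP in the gas phase. The blind forecast of -56.0 kcal/mol for the reaction energy in electronic energy between the separate, relaxed molecules of the two sides at ωB97M-V/def2-TZVP//B3LYP-D3(BJ)/def2-SVP in the gas phase was 7.4 kcal/mol too high.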